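The azide `N#CC[N:1]=[N+:5]=[N-:6]` carries a cyanomethyl group on N1, and its cyano group stands one methylene away from that nitrogen. N5 is the central atom of the chain, with a formal positive charge, and N6 is the bare terminal atom, with a formal negative charge. The alkene `C/[CH:3]=[CH:2]/C1CCC1` is trans-disubstituted. C3 bears a methyl group and C2 bears a cyclobutyl group, and each of these two carbons also bears one hydrogen. Neither alkyl group carries a heteroatom, and the cyclobutyl group is attached through a carbon of its four-membered ring. Either end of the azide can meet either end of the alkene, and this gives a fork with two paths from one pair of molecules.

Path 2 is drawn as `N#CC[N:1]=[N+:5]=[N-:6].C/[CH:3]=[CH:2]/C1CCC1>>C[C@@H:3]1[N:6]=[N:5][N:1](CC#N)[C@H:2]1C1CCC1`. Two bonds form here, N1-C2 and N6-C3, and this puts the cyanomethyl-bearing nitrogen beside the cyclobutyl-bearing carbon. Path 1 is drawn as `N#CC[N:1]=[N+:5]=[N-:6].C/[CH:3]=[CH:2]/C1CCC1>>C[C@H:3]1[N:1](CC#N)[N:5]=[N:6][C@@H:2]1C1CCC1`. Its two new bonds are N1-C3 and N6-C2, the opposite pairing of the same four atoms. On both paths a five-membered ring closes from N1, N5, N6, C2 and C3, while C2-C3 drops to a single bond and N1-N5 drops to a single bond. In each product C2 and C3 are stereocentres, and the two paths differ in which of them is bonded to N1.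

With two alkyl groups on the alkene, orbital polarisation should give little preference between the pairings. The forecaster reasoned that size would be the deciding factor. It reasoned that the cyanomethyl group would make N1 the large end of the dipole. The forecaster argued that N1 should pair with the methyl-bearing C3 and that the bare N6 should pair with the cyclobutyl-bearing C2. Path 2 would set the cyanomethyl chain beside the cyclobutyl group and would twist the transition structure at some cost in energy. A weak electronic effect might also help path 1. The forecaster judged that this effect would weigh less than size. The forecaster expected that path 1 would have the lower barrier.

Energies enter at this point: here the level is ωB97M-V/def2-TZVP//B3LYP-D3(BJ)/def2-SVP in the gas phase, energies are told in electronic energy and a barrier is measured from the separated molecules, save where something else is named. On the two barriers, the blind forecast that path 1 would have the lower barrier does not hold: the barrier in electronic energy above the separated molecules at ωB97M-V/def2-TZVP//B3LYP-D3(BJ)/def2-SVP in the gas phase on path 1, 18.4 kcal/mol, and that on path 2, 17.7 kcal/mol, are about the same.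

The geometries of the two saddle points come next. In both structures the reacting atoms form a ring of five atoms. On path 2, N1-C2 at the transition state of path 2, 2.23 Å, is longer than N6-C3, 2.10 Å. The optimised structure of path 1 pairs the atoms the other way: N1-C3 at the transition state of path 1, 2.21 Å, is longer than N6-C2, 2.14 Å.

The next question is how far the bonds have come, and by bond order is meant the Wiberg bond order in the IAO basis, at B3LYP-D3(BJ)/def2-SVP. In the calculation, the transition state is early in both paths, and the two paths are about the same in the mean share of their change in bond order that the two forming bonds have made and the synchronicity, all at the transition state.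

Between the two saddle points, the barrier in electronic energy above the separated molecules at ωB97M-V/def2-TZVP//B3LYP-D3(BJ)/def2-SVP in the gas phase of path 2 and that of path 1 lie 0.7 kcal/mol apart, which counts as about the same. Path 2 and path 1 lie too close to name a winner.

The two products are the next point of comparison: the reaction energy in electronic energy between the separate, relaxed molecules of the two sides at ωB97M-V/def2-TZVP//B3LYP-D3(BJ)/def2-SVP in the gas phase on path 1, -36.7 kcal/mol, and that on path 2, -36.9 kcal/mol, are about the same. The comparison ends with a second pair of barriers: the barrier in electronic energy above the separated molecules at B3LYP-D3(BJ)/def2-SVP in the gas phase on path 1, 11.8 kcal/mol, and that on path 2, 10.9 kcal/mol, are about the same.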